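`C/[N+:6]([CH2-:4])=[CH:9]/C.CC(=O)O[CH:3]=[CH2:7]`

Notes for later. The ring to keep in view is the one the reacting atoms make at the saddle point: five atoms, C9, N6, C4, C7 and C3, in an endo shape. The reaction as drawn: `C/[N+:6]([CH2-:4])=[CH:9]/C.CC(=O)O[CH:3]=[CH2:7]>>CC(=O)O[C@H:3]1[C@H:9](C)[N:6](C)[CH2:4][CH2:7]1`. The step drawn here, read from left to right, is a 1,3-dipolar cycloaddition of an azomethine ylide to an alkene.

Take the ylide `[CH2-:4]/[N+:6](C)=[CH:9]\C` atom by atom. Three of the five atoms are its own: C4, N6 and C9. C4 is a methylene end and bears the formal negative charge. N6 bears the formal positive charge and a methyl group, and as drawn it has a single bond to C4 and a double bond to C9. C9 has one hydrogen and a methyl group.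

The alkene `[CH2:7]=[CH:3]OC(C)=O` is vinyl acetate, and it brings the other two atoms, C3 and C7. C7 is the terminal methylene carbon. C3 has one hydrogen and the ester oxygen of the acetate group, and past that oxygen come the carbonyl carbon and its methyl group.

Now the changes. C9-C3 forms, joining the methyl-bearing carbon of the ylide to the oxygen-bearing carbon of the alkene. C4-C7 forms, joining the two methylene carbons. Those are the two new bonds, and no bond breaks as drawn. C9-N6 drops to a single bond. C3-C7 drops to a single bond. The formal charges on C4 and N6 no longer appear in the drawn product.

That product is `CC(=O)O[C@@H:3]1[CH2:7][CH2:4][N:6](C)[C@H:9]1C`, with a five-membered ring running N6, C4, C7, C3, C9 and back to N6. N6 is now a neutral amine nitrogen bonded to three carbons: C4, C9 and its methyl group. C9 still bears its methyl group and C3 its acetate oxygen, so the two substituted ring carbons are neighbours, each with one hydrogen, and both are stereocentres as drawn. C4 and C7 are both ring methylene groups.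

How far a bond has come means the share that it has made of its change in Wiberg bond order between the path's two ends; energies are electronic, at B3LYP-D3(BJ)/def2-SVP, in the gas phase, counted from the complex of the two partners. The barrier comes to 3.5 kcal/mol, the reaction energy to -57.1 kcal/mol. The saddle point in numbers: C9-C3 2.39 Å (bond order 0.26) and C4-C7 2.50 Å (bond order 0.27). At the saddle point the two forming bonds have come 24% of their way on the mean; its class, 258 steps computed alike, has a median of 27%, with eight of ten from 20% to 30%: this step lies inside that span. Halved at the median of their reaction energies, -43.0 kcal/mol, these steps show a median of 26% at the saddle points of the more downhill half and of 27% in the other half: within a point of each other: in this class the two halves do not part; this step is of the more downhill half. Over 87 classes computed alike the classes' saddle points lie at a median of 27% in the most downhill third of the classes, by their median reaction energies (-107.9 kcal/mol to -31.5 kcal/mol), of 39% in the middle third and of 51% in the third at the uphill end (-9.5 kcal/mol to +39.7 kcal/mol); this step's class, at -43.0 kcal/mol, stands in the first third; for related steps textbooks know this direction, the more downhill the earlier the saddle point, as the Hammond postulate. Eight of ten or more of the steps of this step's class keep within 7 points of its median; allow for as much on a next step of the class.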